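In `CCC(C)(C)[CH:1]=[O+:2][BH-:9](C)C>>CCC(C)(C)[CH2:1][O:2][B:9](C)C`, the reacting carbon C1 is a formyl carbon: it carries one hydrogen and a quaternary carbon, and that quaternary carbon bears two methyl groups and an ethyl group. C1 is double-bonded to O2, which has a formal positive charge and a single bond to boron. The boron atom B9 has a formal negative charge and four substituents: O2, two methyl groups and the hydrogen H9. The reactant is one molecule, an aldehyde bound through its oxygen to dimethylborane, with the two opposite formal charges on neighbouring atoms. In the reaction H9 moves from boron to carbon: the B9-H9 bond breaks, the new bond H9-C1 forms in the same step, and C1-O2 drops to a single bond. The product is a neutral alkoxyborane: C1 is now a methylene carbon with the former H9 as its second hydrogen, O2 carries no formal charge and has single bonds to C1 and B9, and B9 is three-coordinate, with no formal charge.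

The numbers of 33 reactions of our own computing, each, as drawn, a hydride shift from boron to carbon in the Lewis adduct of a borane and a carbonyl compound, stand together on a card (a summary in numbers, counted over reactions of one class) of this reaction's class; they all start from the adduct of an aldehyde whose formyl group stands on a saturated carbon or an aromatic ring, or a ketone, and borane or dimethylborane, and have their barrier counted from that adduct, not from the free reactants. A barrier counts from the minimum at the reactant end of the path; all energies are electronic, at ωB97M-V/def2-TZVP//B3LYP-D3(BJ)/def2-SVP in the gas phase. The card's median barrier is 13.2 kcal/mol, and eight of ten of its barriers lie between 10.3 kcal/mol and 14.2 kcal/mol. Estimating each member by the median of all the others gives a mean absolute error of 1.3 kcal/mol, and 82% of the members come out within two kcal/mol. The estimate for this reaction is 13.3 kcal/mol: the median of the members beside it. This reaction's calculated barrier is 12.3 kcal/mol. Of the card's barriers eight in ten fill a range, and this one lies inside it. The estimate stands 1.0 kcal/mol too high, which is smaller than the 1.3 kcal/mol that the card errs by on the mean. At the saddle point, for H9-C1 eight of ten of the card's reactions have 1.92 Å to 2.11 Å, the card estimates 1.99 Å, and the calculation gives 1.95 Å; for B9-H9 eight of ten of the card's reactions have 1.24 Å to 1.26 Å, the card estimates 1.25 Å, and the calculation gives 1.26 Å.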